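The bonds to be made in `C/[CH:4]=[N+:5](/C)[O-:7].C/[CH:1]=[CH:9]\C1OCCO1>>C[C@@H:4]1[N:5](C)[O:7][C@@H:9](C2OCCO2)[C@H:1]1C` are C4-C1 and O7-C9. C4-N5 drops to a single bond, and C1-C9 drops to a single bond as well.

On the left of the arrow, C4 carries a methyl group and is doubly bonded to N5. N5 bears a second methyl group and O7; it has a formal positive charge and O7 a formal negative one. In the partner, C1 carries a methyl group and is doubly bonded to C9, and C9 carries a ring with two oxygen atoms. The methyl group on C1 and the ring on C9 stand cis across that double bond.

In the drawn product, O7 is bonded to C9, the carbon with the oxygen ring, and C4 is bonded to C1. The new ring runs through C4, N5, O7, C9 and C1, so the two methyl-bearing carbons C4 and C1 are neighbours, and N5 stands between C4 and O7. N5 and O7 carry no formal charge there.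

The step drawn here, read from left to right, is a 1,3-dipolar cycloaddition of a nitrone to an alkene. The path taken here is the endo one, with the methyl group on C1 as the reference group.

The drawing leaves open where the transition state lies, how high the barrier stands, and how the atoms stand at that place. For all that comes, unless something else is named, an energy here is an electronic energy at B3LYP-D3(BJ)/def2-SVP in the gas phase and a barrier is counted from the complex of the two partners. For the bonds, by bond order is meant the Wiberg bond order in the IAO basis, by charge the IAO charge.

Where on the path does the transition state lie? The transition state lies at 48% of the stretch of the path in which the bonds change.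

What separates C4 from C1 and O7 from C9 at that place? The point at 48% of the stretch of the path in which the bonds change has an electronic energy at B3LYP-D3(BJ)/def2-SVP in the gas phase of 19.1 kcal/mol above the complex of the two partners, with 2.14 Å for C4-C1 (bond order 0.42), 2.15 Å for O7-C9 (0.34).

How high is the barrier? The calculation gives a barrier of 19.1 kcal/mol above the complex of the two partners, in electronic energy at B3LYP-D3(BJ)/def2-SVP in the gas phase. Beside it stands a barrier of 23.6 kcal/mol above the complex of the two partners, in electronic energy at ωB97M-V/def2-TZVP//B3LYP-D3(BJ)/def2-SVP in the gas phase.

Is this transition state early or late? At the transition state the two forming bonds stand, on average, at 39% of their change in bond order; under 40% counts as early and over 60% as late, so it is early; the per cent of the stretch measures something else, the place on the way.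

The path has a single stage. C4 and C1, O7 and C9 remain the atoms to watch.

On the other side of the barrier, how long are C4-C1 and O7-C9, and where does the energy stand? The point at 97% of the stretch of the path in which the bonds change has an electronic energy at B3LYP-D3(BJ)/def2-SVP in the gas phase of 9.9 kcal/mol below the complex of the two partners, with 1.61 Å for C4-C1 (bond order 0.93), 1.62 Å for O7-C9 (0.84).

The point at 97% of that stretch is not the path's end: its energy stands 7.8 kcal/mol above the minimum at the product end of the path. The step has a -17.7 kcal/mol reaction energy between the minima at the two ends of the path, in electronic energy at B3LYP-D3(BJ)/def2-SVP in the gas phase.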